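Both reactions start from the same six-membered ring, `O=c1cccc(-c2ccccc2)o1`, which holds one oxygen atom and a carbonyl group and carries a phenyl group. Its reacting atoms can be read from the drawing of the first reaction, `O=c1o[c:5](-c2ccccc2)[cH:1][cH:7][cH:4]1.Cl[C:8]#[CH:2]>>O=C1O[C@@:5]2(c3ccccc3)[CH:1]=[CH:7][C@@H:4]1[CH:2]=[C:8]2Cl`. C5 bears the phenyl group and is bonded to the ring oxygen. C4 is bonded to the carbonyl carbon, and C1 and C7 lie between these two ends.

The alkyne is what varies. Its C2 bears a hydrogen in both reactions, while C8 bears the chlorine in `[CH:2]#[C:8]Cl` and the methylthio group in `[CH:2]#[C:8]SC`. Two bonds form, C4-C2 and C5-C8, and C7-C1 rises to a double bond, while C2-C8 drops from a triple to a double bond and C1-C5 and C4-C7 drop to single bonds. The varied group therefore sits directly on an atom that forms a new bond, and that new bond leads to the phenyl-bearing C5.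

What should this swap do to the barrier? The forecaster reasoned that the ring oxygen would feed C5 and that the carbonyl group would draw density from C4, which is probably mistaken, as by resonance the oxygen feeds C1 and C4 and the carbonyl group draws from C7 and C5. It mistook C4 for the electrophilic end of the ring, which is in fact C5. The forecaster expected the methylthio group to donate its lone pairs into the alkyne and to make C2 a stronger nucleophile toward the supposedly electrophilic C4. It thought that chlorine would donate only weakly because its electronegativity would work against its lone pairs. The forecaster also expected the size of the methylthio group to offset part of that gain. It concluded that the methylthio member would have the lower barrier and it guessed a size for the gap.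

The level is ωB97M-V/def2-TZVP//B3LYP-D3(BJ)/def2-SVP in the gas phase and the energies are given in electronic energy, unless something else is named; a barrier is counted from the separated molecules. For the direction, the blind forecast that the methylthio member would have the lower barrier holds: the barrier in electronic energy above the separated molecules at ωB97M-V/def2-TZVP//B3LYP-D3(BJ)/def2-SVP in the gas phase for the chloro member, 23.4 kcal/mol, is higher than that for the methylthio member, 20.6 kcal/mol. The blind forecast of 2.0 kcal/mol for the gap by which the methylthio member would lie below the other, both barriers taken in electronic energy above the separated molecules at ωB97M-V/def2-TZVP//B3LYP-D3(BJ)/def2-SVP in the gas phase, came out 0.8 kcal/mol too small, which counts as a hit.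

What separates the two members, then? In the calculation, the barrier in electronic energy above the separated molecules at ωB97M-V/def2-TZVP//B3LYP-D3(BJ)/def2-SVP in the gas phase of the methylthio member lies 2.8 kcal/mol below that of the chloro member.

Now the transition states. The varied group sits on C8, and C5-C8 is the forming bond at that atom. The other forming bond is C4-C2, at the alkyne carbon with the hydrogen. How far has each come in the two members, and how evenly do they change? The bond orders are of Wiberg's kind, in the IAO basis, at B3LYP-D3(BJ)/def2-SVP. The two members are about the same in the mean share of their change in bond order that the two forming bonds have made, the share of its change in bond order that C4-C2 has made, the share of its change in bond order that C5-C8 has made and the synchronicity, all at the transition state. As for the place of the saddle point on the path, the transition state is early in both members.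

Where does the step end? In the products `O=C1O[C@@:5]2(c3ccccc3)[CH:1]=[CH:7][C@@H:4]1[CH:2]=[C:8]2Cl` and `CS[C:8]1=[CH:2][C@@H:4]2[CH:7]=[CH:1][C@@:5]1(c1ccccc1)OC2=O`, C4 and C5 are bridged on one side by the carbonyl and oxygen unit and on the other by C2 and C8. The chlorine and the methylthio group stay on C8. The reaction energy in electronic energy between the separate, relaxed molecules of the two sides at ωB97M-V/def2-TZVP//B3LYP-D3(BJ)/def2-SVP in the gas phase for the chloro member, -41.5 kcal/mol, is lower than that for the methylthio member, -38.1 kcal/mol.

How far does the effect on the barrier hang on the method? The barrier in electronic energy above the separated molecules at B3LYP-D3(BJ)/def2-SVP in the gas phase for the chloro member, 18.6 kcal/mol, is higher than that for the methylthio member, 15.8 kcal/mol.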